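What happens to the bonds around the tert-butyl group in the step below, how far have they changed at the saddle point, and what does the step cost in energy?

The groups on the reacting atoms can be read off the drawn step, `[nH]1c(=S)n(c(n1)N([C:1](=[O:3])[O:5][C:4](C)(C)[CH3:7])c1scc(-c2ccc(cc2)Cl)n1)-c1ccc(C)cc1>>n1c(n(-c2ccc(C)cc2)c(=S)[nH]1)N([C:1](=[O:5])[OH:3])c1nc(cs1)-c1ccc(cc1)Cl.[C:4](C)(=[CH2:7])C`. C1 is a carbonyl carbon with three neighbours: O3, double-bonded; O5, single-bonded; and a nitrogen that carries two rings. O5 bears C4, the central carbon of the tert-butyl group. C7 is one of the three methyl carbons on C4, and H7 is one of the hydrogens on C7.

In kind, the step is a loss of isobutene from a tert-butyl carbamate.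

O3-H7 forms, while O5-C4 and C7-H7 break. C1-O3 turns into a single bond, and C1-O5 and C4-C7 each rise to a double bond. The products are a carbamic acid and isobutene.

The forecaster pictured the tert-butyl part at the transition state as a tertiary cation beside a carboxylate-like carbamate. The forecaster reasoned that the three alkyl groups on C4 would stabilise that positive charge. It judged that the two electron-poor rings on the nitrogen would make the carbamate a better leaving fragment. The forecaster argued that this would lower the barrier a little, and that O3 would be slightly less basic, which would partly offset the gain. The forecaster expected H7 to sit roughly between C7 and O3. It reasoned that a methyl hydrogen next to such a cation would be acidic and that O3 would be a strong base, so the transfer should be fairly advanced.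

The two bonds that break appear in the calculation with an O5-C4 distance of 1.48 Å at the path's start and a C7-H7 distance of 1.09 Å at the start of the path. Three lengths describe the reacting centre: O3-H7 at 1.47 Å and O5-C4 at 2.33 Å and C7-H7 at 1.22 Å at the saddle. On the oxygen side of the hydrogen, the guess of 1.27 Å for O3-H7 lay 0.20 Å too short. The forecast of 1.33 Å for C7-H7 was 0.11 Å too long. The product carries an O3-H7 separation of 0.98 Å at the end of the path.

Wiberg bond orders were computed with GFN2-xTB. The three drawn bond changes appear as O3-H7 with a bond order of 0.23 at the saddle, O5-C4 with a bond order of 0.12 and C7-H7 with a bond order of 0.57. The remaining three bonds show C1-O3 with a bond order of 1.39, C1-O5 with a bond order of 1.49 and C4-C7 with a bond order of 1.36.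

The neural network potential OrbMol v2 supplied both geometries and energies. The potential imitates ωB97M-V in def2-TZVPD. Each electronic energy carries a correction from a small network trained on related steps at the potential's target DFT level. For the energies, barriers start from the path's first minimum, in gas-phase electronic energy. The climb comes out as a 35.5 kcal/mol barrier. The blind forecast of 38.0 kcal/mol for the barrier turned out 2.5 kcal/mol too high. On the product side, the calculation shows a 9.7 kcal/mol reaction energy between the minima at either end, the products lying together as one complex. The path began from one starting conformer. Electronic energies hold no zero-point energy, while a hydrogen moves in this step.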